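`O=c1o[cH:7][cH:3][cH:8][cH:9]1.Cc1ccc([CH:6]=[CH2:1])cc1>>Cc1ccc([C@H:6]2[C@@H:9]3C(=O)O[C@@H:7]([CH:3]=[CH:8]3)[CH2:1]2)cc1`

`O=c1o[cH:7][cH:3][cH:8][cH:9]1.NC(=O)[CH:6]=[CH2:1]>>NC(=O)[C@@H:6]1[C@H:9]2C(=O)O[C@H:7]([CH:3]=[CH:8]2)[CH2:1]1`

Each of the two reactions drawn here, read from left to right, is a Diels-Alder reaction of a 2-pyrone with an alkene.

The single change between the two structures is the group on C6. The 4-methylphenyl member carries a benzene ring, joined to C6 through a ring carbon, with a methyl group para to that point of attachment; the carbamoyl member carries a carbonyl carbon, joined directly to C6 and bearing an amino group. C6 is itself a reacting atom, one end of the alkene double bond C6-C1, and the group stands directly on it. The other end, C1, is a methylene carbon in both members.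

The alkene's partner is the same molecule in both reactions: a six-membered ring of five carbons and one oxygen, with a carbonyl group on the carbon beside the ring oxygen. The remaining ring carbons run in the sequence C7, C3, C8, C9, with C7 bonded to the ring oxygen and C9 to the carbonyl carbon.

In both reactions two bonds form, C9-C6 and C7-C1. C3-C7, C9-C8 and C6-C1 each drop to a single bond, and C8-C3 rises to a double bond. Each product is a bridged bicycle with C7 and C9 as bridgeheads, linked by three two-atom bridges: C3 and C8, C1 and C6, and the carbonyl carbon with the ring oxygen, which now form part of a cyclic ester.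

Gaps of 1.0 kcal/mol or less are left uncalled; the two barriers have the same kind of zero: the separated molecules; both levels use one set of geometries, optimised at B3LYP-D3(BJ)/def2-SVP; the barriers are given in electronic energy, in the gas phase.

The 4-methylphenyl member's barrier stands at 13.3 kcal/mol and the carbamoyl member's at 11.0 kcal/mol at B3LYP-D3(BJ)/def2-SVP; the gap is 2.3 kcal/mol, and the lower barrier is the carbamoyl member's.

At B3LYP-D3(BJ)/def2-TZVP the calculation gives 16.7 kcal/mol for the 4-methylphenyl member and 15.2 kcal/mol for the carbamoyl member; the gap is 1.5 kcal/mol, and the lower barrier is the carbamoyl member's.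

With the change of level the 4-methylphenyl member's barrier moves by +3.4 kcal/mol and the carbamoyl member's by +4.2 kcal/mol; the carbamoyl member's barrier less the 4-methylphenyl member's makes a gap of -2.3 kcal/mol before the change and of -1.5 kcal/mol after, a move of 0.8 kcal/mol.

Over 178 counted pairs, made of 125 reactions of this class, a barrier's move has a median size of 4.0 kcal/mol, a gap's move one of 0.4 kcal/mol, and eight of ten gaps move by no more than 0.9 kcal/mol; among the 128 pairs with a called gap at B3LYP-D3(BJ)/def2-SVP the order is the same at B3LYP-D3(BJ)/def2-TZVP for 116, the other way round for 1 and too close to call for 11; this pair is one of those counted.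

When a further pair of the class is taken up, the gap at B3LYP-D3(BJ)/def2-TZVP is estimated as the gap at B3LYP-D3(BJ)/def2-SVP, plus or minus 0.9 kcal/mol in eight cases of ten; against a gap's 0.4 kcal/mol, a barrier's own median move is 4.0 kcal/mol: twice as much or more; these numbers leave aside how near either level comes to the truth.

Here the gap moves by 0.8 kcal/mol, which is within the allowance of 0.9 kcal/mol; the pair's order holds: the carbamoyl member has the lower barrier at B3LYP-D3(BJ)/def2-SVP and at B3LYP-D3(BJ)/def2-TZVP.

How often such an estimate holds was counted on some computed cases of the class; for further cases it may hold less often.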